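`C[C:1]1(O)[NH:4][C:6](=O)N[NH:7]1`

One bond has to be made, N7-C6, and two have to be broken, N4-C6 and C1-N7, in the reaction `C[C:1]1(O)[NH:4][C:6](=O)N[NH:7]1>>[H]/[N:4]=[C:1](/C)O.O=[C:6]1N[NH:7]1`. In this step, as in every member of its class, a carbon-nitrogen bond forms, two carbon-nitrogen bonds break and a carbon-nitrogen single bond becomes a double bond; the members are steps that start from one molecule, all from a public data set and recomputed here. Membership goes by the changing bonds and by which of them share an atom, not by what else the molecule bears; the largest member has 10 non-hydrogen atoms. The reactant is a single molecule, a five-membered ring of two carbons and three nitrogens that runs from C1 through N4, C6, an unlabelled nitrogen and N7 back to C1. C1 is the ring carbon with two substituents, a methyl group and a hydroxyl group, and it is bonded to both N4 and N7. C6 is a carbonyl carbon flanked by N4 and the unlabelled nitrogen, and each of the three ring nitrogens bears one hydrogen. N7 is the neighbour of that unlabelled nitrogen, which gives the ring a nitrogen-nitrogen bond and places this one atom between N7 and C6. At the saddle point the reacting atoms C1, N4, C6 and N7 form a ring of four atoms. C1-N4 rises to a double bond. The products are two molecules. One is `[H]/[N:4]=[C:1](/C)O`, in which C1 carries the double bond to N4 beside its methyl and hydroxyl groups. The other is `O=[C:6]1N[NH:7]1`, a three-membered ring of C6, N7 and the unlabelled nitrogen, with the carbonyl oxygen on C6. On geometries from B3LYP-D3(BJ)/def2-SVP throughout: electronic energies in the gas phase, with barriers from the minimum at the reactant end of the path. This step's barrier reads 85.4 kcal/mol at B3LYP-D3(BJ)/def2-SVP and 86.5 kcal/mol at ωB97M-V/def2-TZVP, a move by +1.1 kcal/mol. The 162 steps of its class computed alike show +0.1 kcal/mol in the median for that change, eight of ten between -2.4 kcal/mol and +4.5 kcal/mol: this step lies inside that span. In the median the class hardly moves, by +0.1 kcal/mol: what matters is the allowance; the barrier at ωB97M-V/def2-TZVP of a next step computed alike is estimated by its barrier at B3LYP-D3(BJ)/def2-SVP with the class's median added, give or take 4.4 kcal/mol: in the class itself that held for eight of ten or more of the steps. For this step the sum of 85.4 kcal/mol and the median is 85.5 kcal/mol; the barrier at ωB97M-V/def2-TZVP is 86.5 kcal/mol, 1.0 kcal/mol away, within the allowance; without the median the distance is 1.1 kcal/mol. This step belongs to the 162 steps counted.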